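`CC(=O)[N-:1][N+:4](C)=[CH2:5].C1CC1[C:3]#[CH:8]`

Two bonds have to be made, C5-C3 and N1-C8, in `CC(=O)[N-:1][N+:4](C)=[CH2:5].C1CC1[C:3]#[CH:8]>>CC(=O)[N:1]1[N:4](C)[CH2:5][C:3](C2CC2)=[CH:8]1`. The step drawn here, read from left to right, is a 1,3-dipolar cycloaddition of an azomethine imine to an alkyne.

What is the molecule that carries the charges? Reactant `[CH2:5]=[N+:4](C)[N-:1]C(C)=O` is neutral overall, with separated formal charges on two bonded nitrogens: N1 carries the negative charge and N4 the positive charge. N1 bears an acetyl group. N4 bears a methyl group and is doubly bonded to C5, a methylene carbon.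

What is its partner? Reactant `[CH:8]#[C:3]C1CC1` is a terminal alkyne, with C3 and C8 joined by the triple bond. C3 bears a cyclopropyl group, and C8 bears one hydrogen.

What stands on the product side? Product `CC(=O)[N:1]1[CH:8]=[C:3](C2CC2)[CH2:5][N:4]1C` is a neutral molecule with a five-membered ring, in which N1, N4, C5, C3 and C8 stand in that order. The new bond C5-C3 joins the methylene carbon to the alkyne carbon with the cyclopropyl group. The new bond N1-C8 joins the negatively charged nitrogen to the alkyne carbon with the hydrogen.

Which drawn bonds lose order? Neither partner loses an atom. C5-N4 drops to a single bond, and C3-C8 drops to a double bond.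

By reaction energy is meant the difference between the separate, relaxed molecules of the two sides; both levels are run on one set of geometries, from B3LYP-D3(BJ)/def2-SVP; the energies are electronic, in the gas phase. At B3LYP/def2-SVP this step's reaction energy is -56.4 kcal/mol; at B3LYP-D3(BJ)/def2-SVP it is -64.0 kcal/mol: the reaction energy shifts by -7.6 kcal/mol. Among the 137 steps counted for this class, the median shift is -7.9 kcal/mol and eight of ten fall between -9.4 kcal/mol and -6.8 kcal/mol; this step is among those counted and lies inside that span. With a further step of this class in hand, the estimate of the reaction energy at B3LYP-D3(BJ)/def2-SVP is the value at B3LYP/def2-SVP less 7.9 kcal/mol; the margin is 1.5 kcal/mol, as far as that span reaches from the median; that margin is on the change of level alone. On this step: -56.4 kcal/mol less 7.9 kcal/mol gives -64.3 kcal/mol; the calculation at B3LYP-D3(BJ)/def2-SVP has -64.0 kcal/mol, a gap of 0.3 kcal/mol, inside the margin.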